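`C=C(N)[N:3](O)[CH2:5][CH2:6]C`

Which bonds change in this step, and where does its barrier stand among steps of its kind?

Start at the drawing, where N3 carries a hydroxyl group and an alkene carbon with an amino group, and C5 next to it opens a propyl chain: `C=C(N)[N:3](O)[CH2:5][CH2:6]C>>[H]/[C-:5]=[N+:3](\O)C(=C)N.C[CH3:6]`. The steps of one class all share one pattern of changing bonds between the same elements; in this step a carbon-hydrogen bond forms, a carbon-carbon bond breaks, a carbon-hydrogen bond breaks and a carbon-nitrogen single bond becomes a double bond; the members are steps that start from one molecule, taken from two public data sets and computed anew. Of a structure only the changing bonds, and which of them have an atom in common, decide on membership; 10 non-hydrogen atoms is the largest member's size.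

The reactant is one neutral open-chain molecule, and its alkene carbon also bears a terminal methylene group. N3 has three single bonds and no formal charge. C5 is a methylene carbon bonded to N3 and C6, and H5 is one of its two hydrogens. C6 is a second methylene carbon, and it bears the methyl group that ends the chain. Two molecules come out of this one. In the step, C5-C6 breaks, which cuts the chain at C5. C5-H5 breaks in the same step, C6-H5 forms, and C5-N3 rises to a double bond. One product is ethane, made up of C6, H5 and the methyl group, with the two original hydrogens on C6. In the other product, C5 bears one hydrogen and a formal negative charge, and N3 bears a formal positive charge.

On geometries from B3LYP-D3(BJ)/def2-SVP throughout: electronic energies in the gas phase, with barriers from the minimum at the reactant end of the path. At B3LYP/def2-SVP this step's barrier is 73.1 kcal/mol, at B3LYP-D3(BJ)/def2-SVP 73.7 kcal/mol: a move by +0.6 kcal/mol. That move has a median of 0.0 kcal/mol in its class (94 steps computed alike) and runs from -0.5 kcal/mol to +0.4 kcal/mol in eight of ten: this step lies over the upper end of that span. A small median move, 0.0 kcal/mol: what counts on a next step of this class computed alike is the allowance, 0.5 kcal/mol around the barrier at B3LYP/def2-SVP with the median added: it held in eight of ten or more of these steps. Left as it stands, this step's 73.1 kcal/mol at B3LYP/def2-SVP lies 0.6 kcal/mol from its barrier at B3LYP-D3(BJ)/def2-SVP; the class's median added gives a sum of 73.1 kcal/mol, 0.6 kcal/mol away: outside the allowance. This step is itself among the 94 steps counted.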